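I start from the drawing: `COC(OC)[C@:2]1([O:7][C:9](SC)=[S:6])CC[CH2:5]1>>COC(OC)[C:2]1=[CH:5]CC1.CS[C:9](=[O:7])[SH:6]`. The forecaster thought of a single cyclic motion through six atoms. As drawn, from left to right, this step is a Chugaev elimination.

I read the atoms for myself. C2 belongs to a four-membered ring. It carries O7 and the acetal carbon with its two methoxy groups. Its ring neighbour C5 carries H5. O7 leads to C9, and C9 bears the thione sulfur S6 and a methylthio group. C2 has three carbon neighbours, so it is tertiary. H5-S6 forms. H5-C5 breaks. C2-O7 breaks. C5-C2 rises to a double bond, and the ring stays four-membered in the product. O7-C9 rises to a double bond. C9-S6 drops to a single bond.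

Now the reasoning from the structures. The forecaster pictured S6 reaching across to take H5 from C5. The forecaster reasoned that positive charge could build on tertiary C2. C2-O7 should therefore stretch past a normal single bond. The forecaster judged that transfer of H5 to the soft sulfur should be easy. H5-S6 should still be long at the top of the path. The forecaster argued that a double bond inside the ring would cost the transition state something. The forecaster concluded that the barrier should come from balancing this cost against the help at C2. The forecaster judged that the transition state should sit central between reactant and products.

I turn to the calculation and take one thing at a time. The saddle point carries a single imaginary frequency of 363i cm-1. The path has a single stage.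

The carbon-oxygen bond comes up for inspection now. I begin with C2-O7 at 1.44 Å at the reactant end of the path. Next I get C2-O7 at 2.21 Å at the transition state. The forecast of 2.02 Å for C2-O7 came out 0.19 Å too short.

Now the hydrogen, on its carbon side. I note H5-C5 at 1.10 Å at the reactant end of the path, then H5-C5 at 1.23 Å at the transition state. I move to its sulfur side. The computed path has H5-S6 at 1.80 Å. The forecast of 1.66 Å for H5-S6 came out 0.14 Å too short.

Lengths are done. I want the electrons next. By bond order is meant the Wiberg bond order in the IAO basis, by charge the IAO charge, at B3LYP-D3(BJ)/def2-SVP. Around the ring I read an O7-C9 bond order of 1.56 at the transition state and a C9-S6 bond order of 1.27. The ring carbons have a C5-C2 bond order of 1.30. The bond order of C2-O7 at the transition state, 0.21, is smaller than that of H5-C5, 0.59.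

How far has each bond come? C2-O7 has covered 77% of the way to its product bond order at the transition state. H5-C5 has covered 38% of the way to its product bond order. H5-S6 has covered 33% of the way to its product bond order. The three forming and breaking bonds have made 49% of their change in bond order on average. The blind forecast that the transition state would be central holds: the transition state is central.

Energy comes last. Unless something else is named, barriers are counted from the reactant at its lowest located minimum and given in free energy (low modes after Grimme, 1 atm), in the gas phase, at PBE0-D3(BJ)/def2-TZVP//B3LYP-D3(BJ)/def2-SVP. The balance of the step is a -2.0 kcal/mol reaction energy between the separate, relaxed molecules of the two sides, in free energy (low modes after Grimme, 1 atm) at PBE0-D3(BJ)/def2-TZVP//B3LYP-D3(BJ)/def2-SVP in the gas phase.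

How high is the climb? On the geometries optimised at B3LYP-D3(BJ)/def2-SVP, the saddle point's and those of the minima on both sides, the barrier in free energy (low modes after Grimme, 1 atm) above the reactant at its lowest located minimum in the gas phase comes to 30.0 kcal/mol at B3LYP-D3(BJ)/def2-SVP, 27.9 kcal/mol at B3LYP-D3(BJ)/def2-TZVP, 38.6 kcal/mol at M06-2X/def2-TZVP, 36.9 kcal/mol at ωB97M-V/def2-TZVP and 31.1 kcal/mol at PBE0-D3(BJ)/def2-TZVP. The blind forecast of 33.0 kcal/mol for the barrier in free energy (low modes after Grimme, 1 atm) above the reactant at its lowest located minimum at PBE0-D3(BJ)/def2-TZVP//B3LYP-D3(BJ)/def2-SVP in the gas phase came out 1.9 kcal/mol too high, which counts as a hit.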